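The forecaster could see the drawing of the two molecules, which bonds change, the level and the medium, and it could see no number from the calculation. The step, with labels on the reacting atoms, is `C[C:3]1(C)[CH:4]=[C:8](c2cccc([N+](=O)[O-])c2)[CH:2]=[CH:6][S:5]1>>C[C:3](C)=[CH:4]/[C:8](c1cccc([N+](=O)[O-])c1)=[CH:2]\[CH:6]=[S:5]`. As drawn, from left to right, this step is a six-electron ring opening of a 2H-thiopyran, in which the bond from sulfur to the saturated ring carbon breaks, to an open-chain thiocarbonyl compound with a cis middle double bond.

The reactant is a six-membered ring with one sulfur atom. In it, S5 is bonded to C3 and C6. C3 carries two methyl groups, and C8 carries a nitrophenyl group. The ring as drawn has its double bonds at C4-C8 and C2-C6. On the way to the open chain, S5-C3 breaks. S5-C6, C3-C4 and C8-C2 each rise to a double bond, while C4-C8 and C2-C6 each drop to a single bond.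

From the structures the forecaster reasoned that the two methyl groups would weaken the bond from C3 to sulfur. It expected the new C3-C4 double bond to be well stabilized, since that alkene would be trisubstituted. Against that, it argued that the π part of a carbon-sulfur double bond would be weak next to the single bond it would replace, so the open chain should lie above the ring. The forecaster concluded that the barrier should be settled by these two opposing effects. The forecaster reasoned that an opening that costs energy should pass through a late transition state, one that looks like the product. It expected S5-C3 at that point to be stretched well past a normal single bond.

Now to the calculation. What follows is electronic energy at ωB97M-V/def2-TZVP on geometries from B3LYP-D3(BJ)/def2-SVP in the gas phase wherever nothing else is named, with each barrier counted from the reactant at its lowest located minimum. The climb out of the ring comes to a 30.1 kcal/mol barrier in electronic energy above the reactant at its lowest located minimum at ωB97M-V/def2-TZVP//B3LYP-D3(BJ)/def2-SVP in the gas phase. The blind forecast of 32.0 kcal/mol for the barrier in electronic energy above the reactant at its lowest located minimum at ωB97M-V/def2-TZVP//B3LYP-D3(BJ)/def2-SVP in the gas phase lies 1.9 kcal/mol over the calculated value and counts as a hit. For the whole step, from ring to open chain, the calculation has a reaction energy of 21.7 kcal/mol in electronic energy between the separate, relaxed molecules of the two sides at ωB97M-V/def2-TZVP//B3LYP-D3(BJ)/def2-SVP in the gas phase. The path has a single stage.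

The breaking bond runs from an S5-C3 distance of 1.86 Å at the reactant end of the path to an S5-C3 distance of 2.63 Å at the transition state. The forecast of 2.50 Å for S5-C3 is 0.13 Å shorter than the calculated value and counts as a hit.

How far have the bonds come, and where has the charge gone? Bond orders are Wiberg bond orders in the IAO basis and charges are IAO charges, at B3LYP-D3(BJ)/def2-SVP. Sulfur starts with a charge of 0.17 e on S5 at the reactant end of the path and reaches a charge of -0.06 e on S5 at the transition state. The carbon at the other end of the breaking bond starts with a charge of -0.01 e on C3 at the reactant end of the path and reaches a charge of 0.13 e on C3 at the transition state. S5-C3 has covered 73% of the way to its product bond order. Around the ring, the optimised structure has S5-C6 with a bond order of 1.55, C3-C4 with a bond order of 1.47 and C8-C2 with a bond order of 1.38. Beside them stand C4-C8 with a bond order of 1.31 and C2-C6 with a bond order of 1.38. The blind forecast that the transition state would be late holds: this is a late transition state.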